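The forecaster saw only the drawn structures, the list of bonds that change, and the name of the method and the medium. It saw no geometry of the saddle point and no energy. The reactant `C=[C:9]1C[C:7]1(C)[C:3](N)(O)[NH2:6]` is a three-membered ring that bears an exocyclic methylene group on C9. Its ring carbon C7 carries a methyl group and the carbon C3. C3 in turn holds a hydroxyl group and two amino groups, one of which is N6. In the product `C=[C:9](C/[C:7](C)=[C:3](\N)O)[NH2:6]` the small ring is gone. Between the two drawings C7-C9 breaks, C3-N6 breaks and C9-N6 forms, while C3-C7 rises to a double bond. The four reacting atoms C3, N6, C9 and C7 make up a ring of four at the transition state.

From these drawings the forecaster reasoned that the second amino group and the hydroxyl group on C3 would feed electron density toward C3 as N6 leaves. It thought that N6 would therefore depart readily and would then be drawn to C9. The forecaster argued that the weakening ring bond would release density toward C3 and close the new double bond. It expected this polarisation to keep the barrier well under that of an unassisted shift of the same kind. The forecaster pictured the ring bond as clearly stretched and the new carbon-nitrogen contact as still long. It judged that bond making and bond breaking would both stand at about the middle of their change, and it concluded that the transition state would be central.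

The geometry comes before the energies. The calculation places the saddle point at 1.77 Å for C7-C9 and 1.54 Å for C3-N6 and 1.65 Å for C9-N6 at the transition state. For the electronic description, charges are IAO charges and bond orders are Wiberg bond orders in the IAO basis, at B3LYP-D3(BJ)/def2-SVP on the data set's geometries. The four-membered arrangement shows a bond order of 0.59 for C7-C9 at the transition state, a bond order of 0.83 for C3-N6 and a bond order of 0.68 for C9-N6. The fourth side of that arrangement has a bond order of 1.01 for C3-C7. On how far each bond to N6 has come: C9-N6 stands at 59% of its change in bond order, and C3-N6 stands at 18% of its change in bond order. The guess that N6 would depart readily and then be drawn to C9 does not hold: the making of C9-N6 runs ahead of the breaking of C3-N6. For the ring bond, C7-C9 stands at 32% of its change in bond order. Over the set, the three forming and breaking bonds have made 36% of their change in bond order on average. The calculation also gives a charge of 0.41 e on C3 and a charge of -0.30 e on N6.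

The heights remain, and a convention is needed for them: energies are given in electronic energy at B3LYP-D3/TZVP in the gas phase, unless something else is named, and a barrier is counted from the reactant as the data set optimised it on its own. The saddle point and the energies, at B3LYP-D3/TZVP, come from the RGD1 data set, which assigned the saddle point to this reaction with a trained classifier and reports no path followed from it at a DFT level; ours, on the data set's geometries, are the bond orders and charges, at B3LYP-D3(BJ)/def2-SVP. The data set lists this step in the opposite direction: the side told here as the reactant is the one that it lists as the product, and the barrier told here is counted from the data set's own energies of the saddle point and of that side. The calculation gives a barrier of 58.5 kcal/mol in electronic energy at B3LYP-D3/TZVP in the gas phase (above the reactant as the data set optimised it on its own). Between the two sides it gives a reaction energy in electronic energy at B3LYP-D3/TZVP in the gas phase (between the molecules of the two sides, each as the data set optimised it on its own) that comes to -21.5 kcal/mol. For the back reaction the calculation gives a reverse barrier of 79.9 kcal/mol in electronic energy at B3LYP-D3/TZVP in the gas phase (above the product as the data set optimised it on its own).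

The verdicts can be taken item by item. On the height of the saddle point: the blind forecast of 32.0 kcal/mol for the barrier in electronic energy at B3LYP-D3/TZVP in the gas phase (above the reactant as the data set optimised it on its own) came out 26.5 kcal/mol too low. On the ring bond: the blind forecast of 2.05 Å for C7-C9 at the transition state came out 0.28 Å too long. On the new carbon-nitrogen bond: the forecast of 2.15 Å for C9-N6 came out 0.50 Å too long. On the character of the saddle point: the blind forecast that the transition state would be central does not hold: the transition state is early.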